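Question: for the addition of `C/[N+:2]([O-:4])=[CH:9]/c1ccc(F)cc1` to `C/[CH:7]=[CH:1]/[N+](=O)[O-]`, follow the path from reactants to `C[N:2]1[O:4][C@H:1]([N+](=O)[O-])[C@@H:7](C)[C@H:9]1c1ccc(F)cc1` and say where the transition state lies, how high it is, and how the two new bonds stand along the way.

At the reactant end there are two separate molecules. In one of them, N2 carries a formal positive charge, a methyl group and the negatively charged O4, and it is drawn with a double bond to C9, the carbon that holds the fluorophenyl ring. In the other molecule, C7 bears a methyl group and is drawn with a double bond to C1, which holds the nitro group. The product contains a ring of five atoms, made of N2, O4, C1, C7 and C9. Two new bonds are needed to close it: C9-C7 forms and O4-C1 forms. In the drawn structures C9-N2 drops to a single bond and C7-C1 drops to a single bond. The formal charges on N2 and O4 are gone in the product. The reacting atoms form a ring of five atoms at the transition state, and its shape is endo.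

Three things are open. Where on the path does the transition state stand? How high is it? Which of the two new bonds has come further there?

Two conventions come in ahead of the numbers: bond orders are Wiberg bond orders in the IAO basis. As for the energies, the level is B3LYP-D3(BJ)/def2-SVP in the gas phase and the energies are given in electronic energy, unless something else is named; a barrier is counted from the complex of the two partners.

Look at the two gaps that have to close, from C9 across to C7 and from O4 across to C1, on the way up. The calculation gives that at 24% of the stretch of the path in which the bonds change the electronic energy at B3LYP-D3(BJ)/def2-SVP in the gas phase is 13.8 kcal/mol above the complex of the two partners, with C9-C7 at 2.46 Å (bond order 0.14), O4-C1 at 2.34 Å (0.12).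

Next comes the top of the path. According to the calculation, the transition state comes at 53% of the stretch of the path in which the bonds change, and judged by how far the bond changes have come, the transition state is central. The height of this point comes out as a barrier of 21.1 kcal/mol in electronic energy above the complex of the two partners at B3LYP-D3(BJ)/def2-SVP in the gas phase. On the same geometries the calculation gives a barrier of 23.6 kcal/mol in electronic energy above the complex of the two partners at ωB97M-V/def2-TZVP//B3LYP-D3(BJ)/def2-SVP in the gas phase.

How do the two new bonds compare at the top? The calculation finds that at the transition state, C9-C7 is further along than O4-C1. Is there any resting place between the closing of one gap and the other? In the calculation, the path has a single stage.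

What remains is the product end, where the five atoms are joined all the way round and the same two distances can be read as bonds of the new ring. The calculation gives that at 99% of the stretch of the path in which the bonds change the electronic energy at B3LYP-D3(BJ)/def2-SVP in the gas phase is -5.3 kcal/mol above the complex of the two partners, with C9-C7 at 1.60 Å (bond order 0.92), O4-C1 at 1.47 Å (0.93).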